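I start from the drawing: `CC(C)(C)[C:4](C)(C)[C:9](=O)[N-:3][Cl:5]>>CC(C)(C)[C:4](C)(C)[N:3]=[C:9]=O.[Cl-:5]`. C4-N3 has to form. C4-C9 has to break, and N3-Cl5 has to break too. That makes one new bond and two lost ones, and C9-N3 rises to a double bond. The step drawn here, read from left to right, is a Hofmann rearrangement of an N-haloamide anion to an isocyanate and a halide ion.

I read the atoms once more. C4 carries two methyl groups and a tert-butyl group, and its fourth bond goes to the carbonyl carbon C9. N3 is bonded to C9, holds Cl5 and bears the negative formal charge. On the right, C4 is bonded to N3, and C9 has double bonds to N3 and to its oxygen. Cl5 stands alone as a chloride ion and bears the charge now. The group on C4 has moved from C9 to N3.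

Now I write down what is open. How high is the saddle point between these two ends? What does that height become when I keep the geometries and change the level? What does the surrounding medium contribute? And where does the path end in energy?

I need one number to stand on, and I must say exactly what it is. The level is ωB97M-V/def2-TZVP//B3LYP-D3(BJ)/ma-def2-SVP (with p functions on hydrogen) in a conductor-like polarizable continuum model of water, the energies are given in electronic energy and a barrier is counted from the reactant at its lowest located minimum, unless something else is named; the geometries were optimised in that medium too. My reference for this step is a barrier that comes to 20.9 kcal/mol in electronic energy above the reactant at its lowest located minimum at ωB97M-V/def2-TZVP//B3LYP-D3(BJ)/ma-def2-SVP (with p functions on hydrogen) in a conductor-like polarizable continuum model of water.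

That is one saddle point and one quoted height. I keep the structures fixed and swap only the method, and I write each result down.

On the geometries optimised at B3LYP-D3(BJ)/ma-def2-SVP (with p functions on hydrogen), the saddle point's and those of the minima on both sides, the barrier in electronic energy above the reactant at its lowest located minimum in a conductor-like polarizable continuum model of water comes to 12.5 kcal/mol at B3LYP-D3(BJ)/ma-def2-SVP (with p functions on hydrogen), 20.9 kcal/mol at M06-2X/def2-TZVP, 18.6 kcal/mol at PBE0-D3(BJ)/def2-TZVP and 20.9 kcal/mol at ωB97M-V/def2-TZVP.

Next comes the medium. I take the three continuum models in turn, each against the same starting point. Going from the gas phase to a conductor-like polarizable continuum model of dichloromethane at B3LYP-D3(BJ)/ma-def2-SVP (with p functions on hydrogen), both on the geometries optimised in a conductor-like polarizable continuum model of water, in electronic energy, lowers the barrier, counted from the reactant at its lowest located minimum, by 5.0 kcal/mol. Next, going from the gas phase to a conductor-like polarizable continuum model of acetonitrile at B3LYP-D3(BJ)/ma-def2-SVP (with p functions on hydrogen), both on the geometries optimised in a conductor-like polarizable continuum model of water, in electronic energy, lowers the barrier, counted from the reactant at its lowest located minimum, by 5.8 kcal/mol. Then, going from the gas phase to a conductor-like polarizable continuum model of water at B3LYP-D3(BJ)/ma-def2-SVP (with p functions on hydrogen), both on the geometries optimised in a conductor-like polarizable continuum model of water, in electronic energy, lowers the barrier, counted from the reactant at its lowest located minimum, by 6.0 kcal/mol.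

The saddle point is done, and I turn to the far end of the path.

The step has a reaction energy of -53.3 kcal/mol in electronic energy between the minima at the two ends of the path at B3LYP-D3(BJ)/ma-def2-SVP (with p functions on hydrogen) in a conductor-like polarizable continuum model of water.

The step shows a reaction energy of -45.1 kcal/mol in electronic energy between the minima at the two ends of the path at ωB97M-V/def2-TZVP//B3LYP-D3(BJ)/ma-def2-SVP (with p functions on hydrogen) in a conductor-like polarizable continuum model of water.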